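Note to self, groups first, as drawn in `O=[C:5]1[CH2:1][C:9](c2ccncc2)=[C:8](Cl)[CH2:7][O:4]1>>O=[C:5]=[O:4].Cl[C:8]([C:9](c1ccncc1)=[CH2:1])=[CH2:7]`: C8 carries chlorine, C9 carries a pyridine ring through the ring carbon opposite its nitrogen, and C5 is the carbonyl carbon of the ester group, with O4 as the ester's ring oxygen. The step drawn here, read from left to right, is a retro-hetero-Diels-Alder loss of carbon dioxide from a 3,6-dihydro-2-pyranone to a diene. The reactant is a six-membered ring of C5, C1, C9, C8, C7 and O4, with a double bond between C9 and C8. C1 and C7 are both methylene carbons: C1 stands between C9 and the carbonyl carbon C5, and C7 stands between C8 and O4. Two bonds break: C1-C5 and C7-O4. C5 and O4, with the unlabelled carbonyl oxygen, make up carbon dioxide, and there O4-C5 rises to a double bond. The four carbons C1, C9, C8 and C7 make up the open-chain diene. In it, C1-C9 rises to a double bond, C8-C7 rises to a double bond, and C9-C8 drops to a single bond. C1 and C7 are its methylene ends, and C9 and C8 are its inner carbons. The geometries are those optimised in the gas phase, and a solvent model enters by single-point energies on them; one level serves throughout, B3LYP-D3(BJ)/def2-SVP, and the energies are electronic; each barrier stands above the reactant at its lowest located minimum. For this step the calculation gives a barrier of 41.6 kcal/mol in a conductor-like polarizable continuum model of acetonitrile and of 42.2 kcal/mol in the SMD (solvation model based on density) continuum model of acetonitrile: the change of model shifts the barrier by +0.6 kcal/mol. Taking the 493 counted steps of the class together, the median of the shifts is +0.7 kcal/mol, and +0.3 kcal/mol to +1.1 kcal/mol is the span of eight in ten; this step is one of the counted; it lies within that span. When a further step of the class is taken up, its barrier in the conductor-like model of acetonitrile plus 0.7 kcal/mol stands for the one in the SMD model of acetonitrile, in most cases within 0.4 kcal/mol (so far does the span reach from its median); the margin tells how well the one model's barrier can stand in for the other's, nothing on either model's accuracy; the margin of this class is larger than half of its median shift (0.4 kcal/mol against 0.7 kcal/mol): in eight of ten counted steps the barrier shifts the same way, by +0.3 kcal/mol at one end and +1.1 kcal/mol at the other. On the present step 41.6 kcal/mol plus 0.7 kcal/mol comes out at 42.3 kcal/mol, beside 42.2 kcal/mol computed in the SMD model of acetonitrile, a distance of 0.1 kcal/mol, inside the margin; with nothing added the gap would be 0.6 kcal/mol.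

How often such an estimate holds was counted on some computed cases of the class; for further cases it may hold less often.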